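How high is the barrier for this step, and how far does that number differ from one level of theory to another?

Begin with the ring of atoms in which the bonds change, and read it from the reaction as drawn: `C[C:2]([CH:5]=[CH2:7])=[CH2:1].COC(=O)C[CH:9]=[O:6]>>COC(=O)C[C@@H:9]1[CH2:7][CH:5]=[C:2](C)[CH2:1][O:6]1`. At the saddle point the reacting atoms C1, C2, C5, C7, C9 and O6 form a ring of six atoms, and the shape is endo. As drawn, from left to right, this step is a hetero-Diels-Alder reaction of a diene with a heterodienophile. Two bonds form, C7-C9 and C1-O6. C9-O6 drops to a single bond, C2-C1 and C7-C5 each drop to a single bond, and C5-C2 rises to a double bond. The methyl group stays on C2, and the ester side chain stays on C9.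

The saddle point and the minima on both sides were optimised at B3LYP-D3(BJ)/def2-SVP, and each other level here is a single point on those geometries. Two questions stand open. How high is the barrier at the level of the optimisation, and what does each single point give for it?

Now to the energies: unless something else is named, an energy here is an electronic energy at B3LYP-D3(BJ)/def2-SVP in the gas phase and a barrier is counted from the separated molecules. This step has a barrier that comes to 18.5 kcal/mol in electronic energy above the separated molecules at B3LYP-D3(BJ)/def2-SVP in the gas phase. For the whole step the calculation gives a -29.6 kcal/mol reaction energy in electronic energy between the separate, relaxed molecules of the two sides at B3LYP-D3(BJ)/def2-SVP in the gas phase.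

Take the basis set next, in the first single point. Here the step has a barrier that comes to 22.7 kcal/mol in electronic energy above the separated molecules at B3LYP-D3(BJ)/def2-TZVP//B3LYP-D3(BJ)/def2-SVP in the gas phase. Its two sides are separated by a -21.6 kcal/mol reaction energy in electronic energy between the separate, relaxed molecules of the two sides at B3LYP-D3(BJ)/def2-TZVP//B3LYP-D3(BJ)/def2-SVP in the gas phase. Going from B3LYP-D3(BJ)/def2-SVP to B3LYP-D3(BJ)/def2-TZVP//B3LYP-D3(BJ)/def2-SVP, in electronic energy in the gas phase, raises the barrier, counted from the separated molecules, by 4.2 kcal/mol.

Now another functional with that basis set. This single point puts the step at a barrier that comes to 19.8 kcal/mol in electronic energy above the separated molecules at PBE0-D3(BJ)/def2-TZVP//B3LYP-D3(BJ)/def2-SVP in the gas phase. For the two sides it has a -31.8 kcal/mol reaction energy in electronic energy between the separate, relaxed molecules of the two sides at PBE0-D3(BJ)/def2-TZVP//B3LYP-D3(BJ)/def2-SVP in the gas phase. Going from B3LYP-D3(BJ)/def2-SVP to PBE0-D3(BJ)/def2-TZVP//B3LYP-D3(BJ)/def2-SVP, in electronic energy in the gas phase, raises the barrier, counted from the separated molecules, by 1.3 kcal/mol.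

A third functional with the same basis set comes next. What does it give? The step has a barrier that comes to 24.7 kcal/mol in electronic energy above the separated molecules at M06-2X/def2-TZVP//B3LYP-D3(BJ)/def2-SVP in the gas phase. Between its two sides lies a -29.5 kcal/mol reaction energy in electronic energy between the separate, relaxed molecules of the two sides at M06-2X/def2-TZVP//B3LYP-D3(BJ)/def2-SVP in the gas phase. Going from B3LYP-D3(BJ)/def2-SVP to M06-2X/def2-TZVP//B3LYP-D3(BJ)/def2-SVP, in electronic energy in the gas phase, raises the barrier, counted from the separated molecules, by 6.2 kcal/mol.

The last single point keeps that functional and changes the basis set. The saddle point now stands at a barrier that comes to 23.3 kcal/mol in electronic energy above the separated molecules at M06-2X/6-311+G(d,p)//B3LYP-D3(BJ)/def2-SVP in the gas phase. The step as a whole has a -30.3 kcal/mol reaction energy in electronic energy between the separate, relaxed molecules of the two sides at M06-2X/6-311+G(d,p)//B3LYP-D3(BJ)/def2-SVP in the gas phase. Going from B3LYP-D3(BJ)/def2-SVP to M06-2X/6-311+G(d,p)//B3LYP-D3(BJ)/def2-SVP, in electronic energy in the gas phase, raises the barrier, counted from the separated molecules, by 4.8 kcal/mol.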